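In `C[S@:7](=[O:5])[S:1][CH2:8]c1ccc(F)cc1`, S7 carries a methyl group and a doubly bonded oxygen, O5, and is drawn with a defined configuration. Its third partner is S1, a divalent sulfur that links S7 to C8. C8 is a methylene carbon bearing H8, a second hydrogen and a phenyl ring with fluorine para to it. The reaction as drawn is `C[S@:7](=[O:5])[S:1][CH2:8]c1ccc(F)cc1>>C[S:7][OH:5].Fc1ccc([CH:8]=[S:1])cc1`. As drawn, from left to right, this step is a syn elimination of a thiosulfinate over five centres, giving a thiocarbonyl compound and a sulfenic acid. One molecule gives two. H8 passes from C8 to O5: H8-C8 breaks and H8-O5 forms. S1-S7 breaks, which separates the methyl-bearing sulfur from the fragment holding C8. C8-S1 rises to a double bond, and S7-O5 drops to a single bond. The sulfenic acid `C[S:7][OH:5]` has S7 bonded to the methyl group and to O5, and O5 bonded to the former H8. The thiocarbonyl compound `Fc1ccc([CH:8]=[S:1])cc1` has S1 as a terminal sulfur on C8, which holds the fluorinated ring and one hydrogen. As its zero a barrier has the reactant at its lowest located minimum; barriers are told in electronic energy, at B3LYP-D3(BJ)/def2-SVP; nothing was optimised in a solvent model: the gas-phase geometries are kept, and the energy in such a model is computed on them as they are. From a conductor-like polarizable continuum model of acetonitrile to the SMD (solvation model based on density) continuum model of acetonitrile this step's barrier goes from 15.5 kcal/mol to 14.9 kcal/mol: the change of model shifts the barrier by -0.6 kcal/mol. Among the steps counted for the class, 89 in all, the shift of the barrier has -0.5 kcal/mol as its median and -0.7 kcal/mol to -0.3 kcal/mol as the span of eight in ten; this step, itself counted, lies within that span. Should a further step of the class come up, take 0.5 kcal/mol off the value in the conductor-like model of acetonitrile, and the result estimates that step's barrier in the SMD model of acetonitrile, the margin being 0.2 kcal/mol, the farthest that the span runs from its median; no error of a continuum model is in that margin, only the spread of the shift. Worked through for this step, 15.5 kcal/mol less 0.5 kcal/mol equals 15.0 kcal/mol; the barrier computed in the SMD model of acetonitrile is 14.9 kcal/mol, a distance of 0.1 kcal/mol, inside the margin; had nothing been taken off, 0.6 kcal/mol would lie between the two. A basis as small as def2-SVP describes oxidised sulfur poorly. On the same geometries the more reliable ωB97M-V/def2-TZVP puts this step's gas-phase barrier 11.0 kcal/mol higher than B3LYP-D3(BJ)/def2-SVP does.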